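What can anyone know from a drawing alone? The forecaster could see the structures, the bonds that change, and the level and medium of the calculation. It could see no number from that calculation. The reaction as drawn is `O=C[C:1]([CH:6]=[CH2:2])=[CH2:5].FC[CH:4]=[O:7]>>O=C[C:1]1=[CH:6][CH2:2][O:7][C@@H:4](CF)[CH2:5]1`. As drawn, from left to right, this step is a hetero-Diels-Alder reaction of a diene with a heterodienophile. Partner A is `[CH2:2]=[CH:6][C:1](=[CH2:5])C=O`, which bears C1, C2, C5 and C6, and partner B is `[O:7]=[CH:4]CF`, which bears C4 and O7.

What does the drawing settle? C5 and C2 are the two ends of the diene, and C1 carries the aldehyde group. C4 and O7 are the carbonyl of partner B, and C4 also carries the fluoromethyl group. C5-C4 and C2-O7 form, so a six-membered ring closes. C1-C6 rises to a double bond, while C5-C1, C6-C2 and C4-O7 each drop to a single bond.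

The rest had to be reasoned. The forecaster reasoned that the aldehyde group on C1 would make the diene electron-poor. It thought that the fluoromethyl group would do the same to the carbonyl of partner B. It expected such a pair to meet with a barrier above that of a simple diene with a reactive carbonyl, since no acid would be present to activate O7. The forecaster mistook C5 for the more nucleophilic end, though the aldehyde group on C1 makes it the electrophilic end, and argued that C5 should attack the electrophilic carbon C4. It expected C5-C4 to be well developed at the transition state. It expected C2-O7 to stay distinctly longer because bonding at oxygen should become favorable only as charge redistributes. The forecaster judged that both forming bonds would still stretch well past final single bonds. It concluded that the transition state should sit in the middle of the path.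

Each of these claims needs a number. Is there a single saddle point to examine? The calculation locates one with a single imaginary frequency of 573i cm-1. How long is the new carbon-carbon contact there? The optimised structure has C5-C4 at 2.01 Å at the transition state. The forecast of 2.05 Å for C5-C4 proved 0.04 Å too long, which counts as a hit. And the carbon-oxygen contact? The same structure has C2-O7 at 2.07 Å. The forecast of 2.52 Å for C2-O7 proved 0.45 Å too long. For scale, the path ends with C5-C4 at 1.53 Å at the product end of the path and C2-O7 at 1.41 Å.

Lengths are one measure, and a second needs defining: by bond order is meant the Wiberg bond order in the IAO basis, by charge the IAO charge, at B3LYP-D3(BJ)/def2-SVP. The two new contacts carry a bond order of 0.48 for C5-C4 at the transition state and a bond order of 0.34 for C2-O7. Inside partner A, the calculation has a bond order of 1.36 for C1-C6, a bond order of 1.35 for C5-C1 and a bond order of 1.50 for C6-C2. The carbonyl of partner B shows a bond order of 1.44 for C4-O7. Where does that place the saddle point on the path? C5-C4 has covered 47% of the way to its product bond order, and C2-O7 has covered 34% of the way to its product bond order. On average the two forming bonds stand at 41% of their change in bond order. The blind forecast that the transition state would be central holds: this is a central transition state. Along the path the bonds change in one stage.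

Energies remain, and they need a convention: unless the sentence names something else, read every energy as electronic energy at ωB97M-V/def2-TZVP on geometries from B3LYP-D3(BJ)/def2-SVP in the gas phase and every barrier as measured from the separated molecules. The step as a whole comes to a reaction energy of -33.7 kcal/mol at ωB97M-V/def2-TZVP//B3LYP-D3(BJ)/def2-SVP in the gas phase, in electronic energy, between the separate, relaxed molecules of the two sides. Which frontier pairing lies closer? The gap from the HOMO of partner B to the LUMO of partner A at B3LYP-D3(BJ)/def2-SVP, 5.3 eV, is smaller than the gap from the HOMO of partner A to the LUMO of partner B at B3LYP-D3(BJ)/def2-SVP, 5.7 eV. What does it cost to bend each partner into its saddle-point shape? Here the electronic distortion energy of partner B at B3LYP-D3(BJ)/def2-SVP in the gas phase, 13.7 kcal/mol, is smaller than that of partner A, 22.6 kcal/mol. The 22.6 kcal/mol of electronic energy to distort partner A, the 13.7 kcal/mol of electronic energy to distort partner B and the electronic interaction energy of -21.6 kcal/mol between them add up to the barrier of 14.7 kcal/mol in electronic energy above the separated molecules at B3LYP-D3(BJ)/def2-SVP in the gas phase.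

What has to be known last is the height of the climb itself. It comes out as a 21.1 kcal/mol barrier at ωB97M-V/def2-TZVP//B3LYP-D3(BJ)/def2-SVP in the gas phase, in electronic energy, above the separated molecules. The blind forecast of 27.0 kcal/mol for the barrier in electronic energy above the separated molecules at ωB97M-V/def2-TZVP//B3LYP-D3(BJ)/def2-SVP in the gas phase proved 5.9 kcal/mol too high.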